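In `COC(=O)[C:3](C#N)=[N+:6]=[N-:8].CCC[C:9]#[N:5]>>CCC[C:9]1=[N:5][N:8]=[N:6][C@@:3]1(C#N)C(=O)OC`, the carbon C3 of the diazo reactant carries an ester group and a cyano group, and it is bonded to N6, which is bonded in turn to the terminal nitrogen N8. In the other reactant, C9 carries a propyl chain and is joined to N5 by a triple bond. Two bonds form, C3-C9 and N8-N5, and C3-N6 drops to a single bond while C9-N5 drops to a double bond. In the product, C3, N6, N8, N5 and C9 make up a five-membered ring, and C3 still bears both the ester group and the cyano group.

As drawn, from left to right, this step is a 1,3-dipolar cycloaddition of a diazo compound to a cyano group.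

The saddle point and the minima on both sides were optimised at B3LYP-D3(BJ)/def2-SVP, and every other level here is a single point on those geometries. At the saddle point the reacting atoms form a ring of five atoms. How high is the barrier at each level? What reaction energy does each level give? How far does each barrier stand from the one at the geometry's own level?

Unless something else is named, an energy here is an electronic energy at B3LYP-D3(BJ)/def2-SVP in the gas phase and a barrier is counted from the separated molecules. The geometry's own level gives a 25.6 kcal/mol barrier above the separated molecules, in electronic energy at B3LYP-D3(BJ)/def2-SVP in the gas phase. With the functional kept and the basis set exchanged, single points on those geometries give a 23.5 kcal/mol barrier above the separated molecules, in electronic energy at B3LYP-D3(BJ)/6-31G(d)//B3LYP-D3(BJ)/def2-SVP in the gas phase. The next level keeps the geometry's basis set and exchanges the functional, and on those geometries it gives a 28.8 kcal/mol barrier above the separated molecules, in electronic energy at ωB97X-D/def2-SVP//B3LYP-D3(BJ)/def2-SVP in the gas phase. That second functional on another basis set gives a 30.5 kcal/mol barrier above the separated molecules, in electronic energy at ωB97X-D/6-311+G(d,p)//B3LYP-D3(BJ)/def2-SVP in the gas phase. A third functional, on yet another basis set, gives a 33.4 kcal/mol barrier above the separated molecules, in electronic energy at M06-2X/def2-TZVP//B3LYP-D3(BJ)/def2-SVP in the gas phase.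

Now the reaction energies, in the same order. The series opens with a reaction energy of 4.9 kcal/mol between the separate, relaxed molecules of the two sides, in electronic energy at B3LYP-D3(BJ)/def2-SVP in the gas phase. Next comes a reaction energy of 1.8 kcal/mol between the separate, relaxed molecules of the two sides, in electronic energy at B3LYP-D3(BJ)/6-31G(d)//B3LYP-D3(BJ)/def2-SVP in the gas phase. The second functional gives a reaction energy of 0.3 kcal/mol between the separate, relaxed molecules of the two sides, in electronic energy at ωB97X-D/def2-SVP//B3LYP-D3(BJ)/def2-SVP in the gas phase on the one basis set and a reaction energy of 3.0 kcal/mol between the separate, relaxed molecules of the two sides, in electronic energy at ωB97X-D/6-311+G(d,p)//B3LYP-D3(BJ)/def2-SVP in the gas phase on the other. The series closes with a reaction energy of 7.6 kcal/mol between the separate, relaxed molecules of the two sides, in electronic energy at M06-2X/def2-TZVP//B3LYP-D3(BJ)/def2-SVP in the gas phase.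

The shifts in the barrier come in that order too. From B3LYP-D3(BJ)/def2-SVP to B3LYP-D3(BJ)/6-31G(d)//B3LYP-D3(BJ)/def2-SVP the barrier, counted from the separated molecules, falls by 2.1 kcal/mol; both barriers are in electronic energy in the gas phase. With the second functional, from B3LYP-D3(BJ)/def2-SVP to ωB97X-D/def2-SVP//B3LYP-D3(BJ)/def2-SVP the barrier, counted from the separated molecules, rises by 3.2 kcal/mol; both barriers are in electronic energy in the gas phase. On its other basis set, from B3LYP-D3(BJ)/def2-SVP to ωB97X-D/6-311+G(d,p)//B3LYP-D3(BJ)/def2-SVP the barrier, counted from the separated molecules, rises by 4.9 kcal/mol; both barriers are in electronic energy in the gas phase. With the third functional, from B3LYP-D3(BJ)/def2-SVP to M06-2X/def2-TZVP//B3LYP-D3(BJ)/def2-SVP the barrier, counted from the separated molecules, rises by 7.8 kcal/mol; both barriers are in electronic energy in the gas phase.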